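Question: in `Cl[C:9]([CH:1]=[C:4]=[O:3])=[O:7].CC(C)[CH:10]=[O:8]>>CC(C)[C@H:10]1[O:7][C:9](Cl)=[CH:1][C:4](=[O:3])[O:8]1`, which bonds are made and broken, what sits at the reacting atoms, and where does this step stand in its class?

The step drawn here, read from left to right, is a [4+2] cycloaddition of an alpha-oxoketene with a carbonyl compound to a 1,3-dioxin-4-one.

The bonds to be made are O7-C10 and C4-O8, the two new ring bonds. No bond breaks outright: C10-O8, O7-C9 and C1-C4 each drop to a single bond, and C9-C1 rises to a double bond. The left side holds two molecules. The first, `[O:3]=[C:4]=[CH:1][C:9](=[O:7])Cl`, is chlorocarbonyl ketene: C4 is the central ketene carbon, double-bonded to O3 and to C1, and C1 carries one hydrogen and is joined to C9, the acid chloride carbon, which holds the chlorine and O7. The second, `CC(C)[CH:10]=[O:8]`, is isobutyraldehyde: C10 is the aldehyde carbon, double-bonded to O8, with one hydrogen and an isopropyl group. The right side holds one molecule, `CC(C)[C@@H:10]1[O:8][C:4](=[O:3])[CH:1]=[C:9](Cl)[O:7]1`, with a six-membered ring of C10, O7, C9, C1, C4 and O8. In it, C10 bears both ring oxygens and is drawn as a stereocentre, C9 bears the chlorine, and C4 is a ring carbonyl carbon with O3 outside the ring.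

The comparison is of electronic energies in the gas phase; the geometries come from B3LYP-D3(BJ)/def2-SVP and stay the same at both levels; by reaction energy is meant the difference between the separate, relaxed molecules of the two sides.

For this step the calculation gives a reaction energy of -17.5 kcal/mol at B3LYP/def2-SVP and of -22.7 kcal/mol at B3LYP-D3(BJ)/def2-SVP; that is a shift of -5.2 kcal/mol.

For this class (473 counted steps), the shift has a median of -6.1 kcal/mol, eight of ten from -7.6 kcal/mol to -4.3 kcal/mol; this step, one of those counted, lies inside that span.

As to a further step of the class, the estimate of the reaction energy at B3LYP-D3(BJ)/def2-SVP is the value at B3LYP/def2-SVP less 6.1 kcal/mol, give or take 1.8 kcal/mol, as far as that span reaches from the median; such a margin covers the move from one level to the other and says nothing of the error left at the second.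

For this step the rule yields -17.5 kcal/mol less 6.1 kcal/mol, that is -23.6 kcal/mol; the calculation at B3LYP-D3(BJ)/def2-SVP has -22.7 kcal/mol, a gap of 0.9 kcal/mol, inside the margin.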